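`C[C:7]([CH:3]=[CH2:5])=[CH2:4].Fc1cccc(C[CH:6]=[O:1])c1`

Every member of this series joins a diene that carries one group on an inner carbon to the same aldehyde, `[O:1]=[CH:6]Cc1cccc(F)c1`. In that aldehyde the carbonyl carbon C6 holds a hydrogen and a methylene that leads to a fluorinated benzene ring, and the carbonyl oxygen is O1. In the diene the inner carbon C7 holds the group that varies and is double-bonded to the methylene end C4. Its other neighbour is the inner carbon C3, which holds a hydrogen and is double-bonded to the methylene end C5. With the methyl group on C7, the reaction as drawn is `C[C:7]([CH:3]=[CH2:5])=[CH2:4].Fc1cccc(C[CH:6]=[O:1])c1>>C[C:7]1=[CH:3][CH2:5][C@H:6](Cc2cccc(F)c2)[O:1][CH2:4]1`. Two bonds form, C5-C6 and C4-O1, and they close a ring of six atoms that holds O1 as its one heteroatom. In the drawn product C3-C7 rises to a double bond, while C5-C3 and C7-C4 each drop to a single bond, and C6-O1 drops to a single bond as well. All four members share these changes. C7 stands one bond from C4, the end that takes O1, and two bonds from C5, the end that takes C6.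

Four dienes come into play: `[CH2:5]=[CH:3][C:7](=[CH2:4])C` in the methyl member, `[CH2:5]=[CH:3][C:7](=[CH2:4])C=O` in the formyl member, `[CH2:5]=[CH:3][C:7](=[CH2:4])C(F)(F)F` in the trifluoromethyl member and `[CH2:5]=[CH:3][C:7](=[CH2:4])Cl` in the chloro member. As drawn, three of the groups are bound to C7 through carbon and one through chlorine. The formyl group carries a carbon-oxygen double bond of its own, attached to the diene through the formyl carbon. The methyl carbon holds three hydrogens and the trifluoromethyl carbon three fluorines.

From the structures one would expect the formyl member to have the lowest barrier: the forecaster reasoned that a conjugating acceptor on C7 would make C4 electrophilic and ready for the lone pair of O1. The forecaster expected that the methyl member would come next, with a donor that would raise the occupied orbital of the diene and stabilise allylic positive character, but it mistakenly placed that character on C7: as C5 bonds to C6, any such character would lie on C3 and C4, the ends of the allyl unit. The forecaster judged that chloro would donate through a lone pair and withdraw inductively, and that its barrier would sit just above that of the methyl member. The forecaster expected that the trifluoromethyl member would have the highest barrier, and it reasoned that this group would withdraw strongly without conjugation and would destabilise the allylic charge.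

For the energies that now enter, unless something else is named, an energy here is an electronic energy at ωB97M-V/def2-TZVP on geometries from B3LYP-D3(BJ)/def2-SVP in the gas phase and a barrier is counted from the separated molecules. As for the four barriers, the blind forecast that the barriers would rise in the order the formyl member, the methyl member, the chloro member and the trifluoromethyl member does not hold: in rising order of the barrier in electronic energy above the separated molecules at ωB97M-V/def2-TZVP//B3LYP-D3(BJ)/def2-SVP in the gas phase: the formyl member, 19.2 kcal/mol; the trifluoromethyl member, 21.5 kcal/mol; the methyl member, 24.6 kcal/mol, and the chloro member, 25.1 kcal/mol, about the same. The calculation finds a range of 5.9 kcal/mol between the lowest and the highest value of the barrier in electronic energy above the separated molecules at ωB97M-V/def2-TZVP//B3LYP-D3(BJ)/def2-SVP in the gas phase in the series.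

The first quantity to look at is the energy of the whole reaction. Across the series, in rising order of the reaction energy in electronic energy between the separate, relaxed molecules of the two sides at ωB97M-V/def2-TZVP//B3LYP-D3(BJ)/def2-SVP in the gas phase: the formyl member, -32.4 kcal/mol; the trifluoromethyl member, -31.2 kcal/mol; the chloro member, -29.4 kcal/mol, and the methyl member, -29.1 kcal/mol, about the same. Does the reaction energy go along with the barrier here? Among the four members, in every pair that differs in both, the lower barrier in electronic energy above the separated molecules at ωB97M-V/def2-TZVP//B3LYP-D3(BJ)/def2-SVP in the gas phase goes with the lower reaction energy between the separate, relaxed molecules of the two sides. Now the distances at the transition state. In the optimised structures, in rising order of the length of C4-O1 at the transition state: the trifluoromethyl member, 1.96 Å, and the formyl member, 1.98 Å, about the same; the chloro member, 2.03 Å; the methyl member, 2.08 Å. And the C4-O1 distance, does it go along with the barrier? Among the four members, in every pair that differs in both, the lower barrier in electronic energy above the separated molecules at ωB97M-V/def2-TZVP//B3LYP-D3(BJ)/def2-SVP in the gas phase goes with the shorter C4-O1 distance at the transition state; in one further pair the barrier differs though that distance does not. Now the bond orders of the two bonds that form.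

The bond orders are of Wiberg's kind, in the IAO basis and the charges are IAO charges, at B3LYP-D3(BJ)/def2-SVP. The transition state is central in all four members. C5-C6 stands at 48% of its change in bond order at the transition state of the methyl member, and C4-O1 stands at 34% of its change in bond order. The formyl group brings its own pair of values: C5-C6 stands at 45% of its change in bond order at the transition state of the formyl member, and C4-O1 stands at 39% of its change in bond order. Turning to the trifluoromethyl group, C5-C6 stands at 45% of its change in bond order at the transition state of the trifluoromethyl member, and C4-O1 stands at 41% of its change in bond order. For the chloro group, C5-C6 stands at 47% of its change in bond order at the transition state of the chloro member, and C4-O1 stands at 36% of its change in bond order.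

The charge on the carbonyl oxygen is the last quantity taken up here. The calculation places O1 with a charge of -0.46 e at the transition state of the methyl member beside O1 with a charge of -0.44 e at the transition state of the chloro member. The two remaining optimised structures have O1 with a charge of -0.43 e at the transition state of the trifluoromethyl member and O1 with a charge of -0.44 e at the transition state of the formyl member.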